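`C[Si:5](C)(C)[N:9]1C[C@H](C=O)[C:1]1=[O:6]`

Take nothing on trust and begin at the reactant end of the path, with the structure alone. There stands a four-membered ring of N9, C1, a methylene carbon and a ring carbon that bears an aldehyde group. C1 carries O6 as a carbonyl oxygen, and N9 carries Si5, which bears three methyl groups. O6 and Si5 are joined by no direct bond; the way from one to the other runs over C1 and N9.

The step as drawn is `C[Si:5](C)(C)[N:9]1C[C@H](C=O)[C:1]1=[O:6]>>C[Si:5](C)(C)[O:6][C:1]1=[N:9]C[C@@H]1C=O`. As drawn, from left to right, this step is a 1,3-shift of a silyl group from nitrogen to oxygen.

Compare the two sides atom by atom. Si5-O6 forms and Si5-N9 breaks. N9-C1 rises to a double bond, and C1-O6 drops to a single bond. The four-membered ring stays closed on the drawn right-hand side, with N9 bonded to C1 and the methylene carbon. Four atoms carry the whole change as drawn: Si5, O6, N9 and C1. Open so far are the distance that Si5 has to cover, the cost of its passage and the order of the bond changes.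

For every height that comes, energies are given in electronic energy at B3LYP-D3(BJ)/def2-SVP in the gas phase, unless something else is named, and a barrier is counted from the minimum at the reactant end of the path. For the strength of a bond, by bond order is meant the Wiberg bond order in the IAO basis.

How far does Si5 stand from O6 near the start, and what bond order does Si5-N9 have? In the calculation, at 1% of the stretch of the path in which the bonds change the electronic energy at B3LYP-D3(BJ)/def2-SVP in the gas phase is 15.6 kcal/mol above the minimum at the reactant end of the path, with Si5-O6 at 2.77 Å (bond order 0.03), Si5-N9 at 1.86 Å (0.72).

Where does the transition state lie for the passage of Si5 from N9 to O6? The transition state comes at 50% of the stretch of the path in which the bonds change.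

How high is that saddle point on the way from Si5-N9 to Si5-O6? The climb comes out as a 40.8 kcal/mol barrier in electronic energy above the minimum at the reactant end of the path at B3LYP-D3(BJ)/def2-SVP in the gas phase. For the same passage of Si5 there is also a 36.7 kcal/mol barrier in electronic energy above the minimum at the reactant end of the path at ωB97M-V/def2-TZVP//B3LYP-D3(BJ)/def2-SVP in the gas phase.

Do Si5-O6 and Si5-N9 change together, or one after the other? Along the path Si5-O6 and Si5-N9 change together.

And at the saddle point, which of Si5-O6 and Si5-N9 has come further? Si5-O6 and Si5-N9 are about equally far along at the transition state.

How much of Si5-N9 remains towards the close of the stretch, and what has become of Si5-O6? The calculation finds that at 99% of the stretch of the path in which the bonds change the electronic energy at B3LYP-D3(BJ)/def2-SVP in the gas phase is 23.1 kcal/mol above the minimum at the reactant end of the path, with Si5-O6 at 1.79 Å (bond order 0.63), Si5-N9 at 2.73 Å (0.06).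

At 99% of that stretch the path is not yet at its end: the energy there lies 9.3 kcal/mol above the minimum at the product end of the path. The calculation gives a reaction energy in electronic energy between the minima at the two ends of the path at B3LYP-D3(BJ)/def2-SVP in the gas phase that comes to 13.8 kcal/mol.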